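Take the groups on and next to the reacting atoms in this drawing: `C[Se@@:4](=[O:7])[CH2:8][CH2:2]c1cccc(Cl)c1>>C[Se:4][OH:7].Clc1cccc([CH:2]=[CH2:8])c1`. The step drawn here, read from left to right, is a selenoxide syn elimination.

What do you see on the left? One molecule, `C[Se@@:4](=[O:7])[CH2:8][CH2:2]c1cccc(Cl)c1`. Its selenium, Se4, carries three groups: a methyl group, the oxygen O7 on a double bond, and the methylene carbon C8. C8 links the selenium to C2, the neighbouring carbon of the chain. And what sits on C2? Two hydrogens, one of them named H2, and an aromatic ring of six carbons. That ring bears a chlorine, meta to the chain. The drawing also gives Se4 a defined configuration.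

Which bonds have to change? Go through the labels one at a time. H2 leaves C2, so the H2-C2 bond breaks. Where does H2 go? To the oxygen: the H2-O7 bond forms. Se4 parts from the chain, so the C8-Se4 bond breaks. C2 and C8 are joined by a single bond on the left, and the C2-C8 bond rises to a double bond. O7 stays on Se4, with a single bond between them as drawn on the right. The methyl group stays on the selenium and the aromatic ring stays on C2.

What stands on the right? Two molecules: `C[Se]O`, a selenium bearing its methyl group and a hydroxyl group, and `C=Cc1cccc(Cl)c1`, the chlorinated ring with a new vinyl group.

The geometries come from B3LYP-D3(BJ)/def2-SVP; the barriers, electronic energies in the gas phase, count from the reactant at its lowest located minimum. 18.3 kcal/mol at B3LYP-D3(BJ)/def2-SVP, 24.7 kcal/mol at ωB97M-V/def2-TZVP: this step's barrier moves by +6.4 kcal/mol between the two. That move has a median of +7.7 kcal/mol in its class (35 steps computed alike) and runs from +6.2 kcal/mol to +8.5 kcal/mol in eight of ten: this step lies inside that span. In eight of ten or more of these steps the class's median, added to the barrier at B3LYP-D3(BJ)/def2-SVP, gave the barrier at ωB97M-V/def2-TZVP to within 1.5 kcal/mol: on a next step of the class computed alike allow for that much. For this step too the sum came within the allowance: 26.0 kcal/mol, 1.3 kcal/mol from its barrier at ωB97M-V/def2-TZVP; without the median added the miss is 6.4 kcal/mol; this step is one of the 35 steps counted.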